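Study notes on one step: `[CH:4]#[N+:7][S-:5].c1coc([C:1]2=[CH:3]CCCC2)n1>>c1coc([C@@:1]23CCCC[C@@H:3]2[CH:4]=[N:7][S:5]3)n1`.

Seeing the structures, the forecaster thought of the nitrile sulfide as a reactive, high-energy three-atom unit poised to add across the ring double bond. As drawn, from left to right, this step is a 1,3-dipolar cycloaddition of a nitrile sulfide to an alkene. Partner A is `[CH:4]#[N+:7][S-:5]`, which bears C4, S5 and N7, and partner B is `[CH:3]1=[C:1](c2ncco2)CCCC1`, which bears C1 and C3.

Reading the drawing: N7 stands between C4 and S5, with a formal positive charge on N7 and a formal negative charge on S5. C4 carries one hydrogen and is joined to N7 by a triple bond. C1 carries the oxazolyl group, and C3 carries one hydrogen. C4-C3 and S5-C1 form, C4-N7 drops to a double bond, and C3-C1 drops to a single bond. The drawn product has a five-membered ring fused to the six-membered carbocycle.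

The forecaster reasoned that the large, soft sulfur would suit the more substituted C1 at a longer distance. It reasoned that the small carbon end would bond to the less substituted C3. The forecaster argued that the oxazolyl group would conjugate with the alkene and polarize it, so that the bond to C3 should develop ahead of the bond to C1. At the transition state C4-C3 should already be fairly short. S5-C1 should stay long, given the larger radius of sulfur and the lag of that bond.

The forecaster judged the reaction strongly exothermic, since a weak sulfur-nitrogen pi system and an alkene pi bond would give way to two sigma bonds. Such a process should have an early transition state with partial bond formation. The forecaster pictured a modest loss of alkene planarity. The forecaster thought the trisubstituted alkene would add some cost, and it reasoned that the polar approach would keep distortion moderate. From all this it inferred one figure for the barrier.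

Geometry now. The optimised structures give a C4-C3 distance of 1.52 Å at the product end of the path and a C4-C3 distance of 2.12 Å at the transition state. The forecast of 2.20 Å for C4-C3 came out 0.08 Å too long, which counts as a hit. On the sulfur side the geometry has an S5-C1 distance of 1.89 Å at the product end of the path and an S5-C1 distance of 2.98 Å at the transition state. The forecast of 2.55 Å for S5-C1 came out 0.43 Å too short.

Next, the bonding. The charges are IAO charges and the bond orders are of Wiberg's kind, in the IAO basis, at B3LYP-D3(BJ)/def2-SVP. The two new contacts stand at a C4-C3 bond order of 0.34 at the transition state and an S5-C1 bond order of 0.17. The old bonds stand at a C4-N7 bond order of 2.21 and a C3-C1 bond order of 1.50. In terms of progress, C4-C3 has made 34% of its change in bond order, and S5-C1 has made 19% of its change in bond order. The two forming bonds have made 27% of their change in bond order on average. The blind forecast that the transition state would be early holds: this is an early transition state. For the sequence, along the path C4-C3 changes before S5-C1, and along the path the bonds change in one stage.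

On the frontier orbitals, the calculation has the HOMO of partner A at -6.3 eV at B3LYP-D3(BJ)/def2-SVP and the LUMO of partner A at -0.7 eV at B3LYP-D3(BJ)/def2-SVP. The other molecule has the HOMO of partner B at -6.0 eV at B3LYP-D3(BJ)/def2-SVP and the LUMO of partner B at -1.0 eV at B3LYP-D3(BJ)/def2-SVP. The gap from the HOMO of partner A to the LUMO of partner B at B3LYP-D3(BJ)/def2-SVP, 5.3 eV, and the gap from the HOMO of partner B to the LUMO of partner A at B3LYP-D3(BJ)/def2-SVP, 5.3 eV, are about the same.

Energies remain. The level is ωB97M-V/def2-TZVP//B3LYP-D3(BJ)/def2-SVP in the gas phase and the energies are given in electronic energy, unless something else is named; a barrier is counted from the separated molecules. The whole step carries a reaction energy in electronic energy between the separate, relaxed molecules of the two sides at ωB97M-V/def2-TZVP//B3LYP-D3(BJ)/def2-SVP in the gas phase that comes to -48.4 kcal/mol. For the climb itself, with the saddle point and the minima on both sides kept as optimised at B3LYP-D3(BJ)/def2-SVP, the barrier in electronic energy above the separated molecules in the gas phase comes to 4.9 kcal/mol at B3LYP-D3(BJ)/def2-SVP, 12.2 kcal/mol at M06-2X/def2-TZVP, 11.1 kcal/mol at ωB97X-D/6-311+G(d,p), 12.4 kcal/mol at ωB97X-D/def2-TZVP and 10.9 kcal/mol at ωB97M-V/def2-TZVP. The blind forecast of 15.0 kcal/mol for the barrier in electronic energy above the separated molecules at ωB97M-V/def2-TZVP//B3LYP-D3(BJ)/def2-SVP in the gas phase came out 4.1 kcal/mol too high.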